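Begin with what the drawing itself can settle. The methyl member runs as `C[C:9](=[O:7])[CH:4]=[C:8]=[O:1].C[C:3](CC(F)F)=[O:5]>>C[C:9]1=[CH:4][C:8](=[O:1])[O:5][C@@:3](C)(CC(F)F)[O:7]1`. The chloro member has `[O:1]=[C:8]=[CH:4][C:9](=[O:7])Cl` as its partner for the same ketone, `C[C:3](=[O:5])CC(F)F`. The two differ at one place: the group on C9, a methyl in one and a chlorine in the other. C9 bears O7 and C4. Which bonds have to change? Two bonds form, O7-C3 and C8-O5. O7-C9 drops to a single bond, C9-C4 rises to a double bond, and C4-C8 and C3-O5 each drop to a single bond. The product as drawn holds a six-membered ring. The varied group therefore stands on an atom that gains no new partner, though its bonds to O7 and C4 change order.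

What might such a change do to the barrier? The forecaster reasoned that the barrier would depend mainly on how readily O5 could attack C8. A methyl group on C9 was expected to donate into the acyl carbonyl and to leave C8 less inviting. A chlorine on C9 was expected to pull electron density out of C8 and to make it a better electrophile. The forecaster concluded that the chloro member should have the lower barrier. The forecaster judged that the gap would be clear but not large, since the group sat one carbon removed from the main forming bond.

What follows is electronic energy at ωB97M-V/def2-TZVP on geometries from B3LYP-D3(BJ)/def2-SVP in the gas phase wherever nothing else is named, with each barrier counted from the separated molecules. The blind forecast that the chloro member would have the lower barrier does not hold: the barrier in electronic energy above the separated molecules at ωB97M-V/def2-TZVP//B3LYP-D3(BJ)/def2-SVP in the gas phase for the methyl member, 2.9 kcal/mol, is lower than that for the chloro member, 4.0 kcal/mol. On the size of the difference, the blind forecast of 2.0 kcal/mol for the gap by which the chloro member would lie below the other, both barriers taken in electronic energy above the separated molecules at ωB97M-V/def2-TZVP//B3LYP-D3(BJ)/def2-SVP in the gas phase, came out 3.1 kcal/mol too large. What, then, has the exchange at C9 done? The barrier in electronic energy above the separated molecules at ωB97M-V/def2-TZVP//B3LYP-D3(BJ)/def2-SVP in the gas phase of the methyl member lies 1.1 kcal/mol below that of the chloro member.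

A barrier height leaves open what each transition state looks like. The charges are IAO charges and the bond orders are of Wiberg's kind, in the IAO basis, at B3LYP-D3(BJ)/def2-SVP. The varied group stands on C9, and O7 is bonded to C9. The bond to ask about now is O7-C3. O7-C3 at the transition state of the chloro member, 2.22 Å, is shorter than that bond at the transition state of the methyl member, 2.29 Å. How long is the other forming bond, C8-O5? C8-O5 at the transition state of the chloro member, 1.75 Å, is shorter than that bond at the transition state of the methyl member, 1.99 Å.

How do the two forming bonds compare within each member? O7-C3 at the transition state of the methyl member, 2.29 Å, is longer than C8-O5, 1.99 Å. For the other member, C8-O5 at the transition state of the chloro member, 1.75 Å, is shorter than O7-C3, 2.22 Å. Put in terms of progress, at the transition state of the chloro member, O7-C3 is less advanced than C8-O5. And where on the path do these saddle points stand? The transition state is early in both members.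

What of the charges on the two oxygens that take up new bonds? The charge on O7 at the transition state of the chloro member, -0.45 e, is more positive than that at the transition state of the methyl member, -0.48 e. At the ketone oxygen, the charge on O5 at the transition state of the chloro member, -0.33 e, is more positive than that at the transition state of the methyl member, -0.39 e. The carbons come next: the two members are about the same in the charge on C8 and the charge on C3, all at the transition state.

Where does each step end? The reaction energy in electronic energy between the separate, relaxed molecules of the two sides at ωB97M-V/def2-TZVP//B3LYP-D3(BJ)/def2-SVP in the gas phase for the chloro member, -19.0 kcal/mol, is higher than that for the methyl member, -29.3 kcal/mol.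

Does the C8-O5 distance at the transition state go along with the barrier here?

In this pair the lower barrier in electronic energy above the separated molecules at ωB97M-V/def2-TZVP//B3LYP-D3(BJ)/def2-SVP in the gas phase goes with the longer C8-O5 distance at the transition state.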